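`c1ccc([C:3]#[N+:2][S-:4])cc1.CO[C:7]#[CH:1]`

A phenyl group sits on C3 and a methoxy group on C7, while C1 carries one hydrogen and S4 is bonded to N2 alone, in the reaction as drawn: `c1ccc([C:3]#[N+:2][S-:4])cc1.CO[C:7]#[CH:1]>>CO[c:7]1[s:4][n:2][c:3](-c2ccccc2)[cH:1]1`. The step drawn here, read from left to right, is a 1,3-dipolar cycloaddition of a nitrile sulfide to an alkyne.

What are the molecules on the two sides? The nitrile sulfide `[S-:4][N+:2]#[C:3]c1ccccc1` has a chain of three atoms, C3, N2 and S4, with a triple bond C3-N2 and a formal positive charge on N2 beside a formal negative charge on S4. The alkyne `[CH:1]#[C:7]OC` has its triple bond between C1 and C7. The product `COc1cc(-c2ccccc2)ns1` is a neutral molecule with a ring of five atoms and a separate phenyl ring.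

Which bonds are new? Two bonds are new on the product side, C3-C1 and S4-C7, each joining an end of the three-atom chain to an end of the alkyne. The ring runs from S4 through N2, C3 and C1 to C7, and S4-C7 closes it.

Which bonds are gone? Neither triple bond is left: C3-N2 and C1-C7 both stand as ring bonds in the product. The two formal charges are gone as well.

A reaction energy is the difference between the separate, relaxed molecules of the two sides; the energies are electronic, in the gas phase; the geometries come from B3LYP-D3(BJ)/def2-SVP and stay the same at both levels. This step's reaction energy is -79.0 kcal/mol at B3LYP/def2-SVP and -86.4 kcal/mol at B3LYP-D3(BJ)/def2-SVP, a shift of -7.4 kcal/mol. Over 396 counted steps of this class, shifts run from -10.6 kcal/mol to -7.0 kcal/mol in eight cases of ten, with a median of -8.8 kcal/mol; this step, one of those counted, lies inside that span. For a further step in this class, the reaction energy at B3LYP-D3(BJ)/def2-SVP is estimated as the one at B3LYP/def2-SVP less 8.8 kcal/mol, usually to within 1.8 kcal/mol, that span's farthest reach from its median; the margin tells how well the one level can stand in for the other in this class, not how accurate either is. For this step the rule yields -79.0 kcal/mol less 8.8 kcal/mol, that is -87.8 kcal/mol; the value computed at B3LYP-D3(BJ)/def2-SVP is -86.4 kcal/mol; the two values lie 1.4 kcal/mol apart, inside the margin.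

How often such an estimate holds was counted on some computed cases of the class; for further cases it may hold less often.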